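A forecaster came to this case with the drawn structures, the bonds that change, the level, the medium and the question of what happens, and with nothing else. It saw no energy, no distance and no charge from the calculation. The step before it was `Clc1ccc([C:4]2=[CH:1][CH:8]=[CH:2][CH2:6][S:3]2)cc1>>Clc1ccc([C:4](/[CH:1]=[CH:8]\[CH:2]=[CH2:6])=[S:3])cc1`.

On the left stands a six-membered ring made of S3, C4, C1, C8, C2 and C6. S3 is joined to C4 and to C6, and C6 is the one saturated atom of the ring, a methylene carbon between S3 and C2. C4 carries a para-chlorophenyl group, and the double bonds of the ring are C1-C4 and C2-C8. On the right the ring is open: S3 is bound to C4 alone, and a chain runs from C4 through C1, C8 and C2 to a methylene end at C6. The step drawn here, read from left to right, is a six-electron ring opening of a 2H-thiopyran, in which the bond from sulfur to the saturated ring carbon breaks, to an open-chain thiocarbonyl compound with a cis middle double bond.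

Read atom by atom, the drawing says this. S3-C6 breaks. S3-C4 rises to a double bond, C6-C2 rises to a double bond and C8-C1 rises to a double bond. C2-C8 drops to a single bond and C1-C4 drops to a single bond.

The forecaster reasoned that a carbon-sulfur double bond was intrinsically weak and reluctant to form. It expected the open side to lie above the cyclic side for that reason, and it expected the barrier to carry part of that cost. The forecaster thought that the para-chlorophenyl group would conjugate with the emerging thiocarbonyl and offset some of the cost. It assumed that nothing on the unsubstituted rest of the chain would hinder the opening. The forecaster inferred a value for the free-energy barrier from these features. The forecaster reasoned that sulfur was large and its bonds long, so the breaking bond should be stretched at the transition state. It judged that the stretch it guessed would correspond to a central transition state.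

The questions of height, length and bond order now pass to the calculation, in that order. The path has a single stage. Unless something else is named, an energy here is a free energy (low modes after Grimme, 1 atm) at ωB97M-V/def2-TZVP on geometries from B3LYP-D3(BJ)/def2-SVP in the gas phase and a barrier is counted from the reactant at its lowest located minimum. The two ends of the step are separated by an 18.9 kcal/mol reaction energy at ωB97M-V/def2-TZVP//B3LYP-D3(BJ)/def2-SVP in the gas phase, in free energy (low modes after Grimme, 1 atm), between the reactant and the product, each at its lowest located minimum.

The surroundings are a separate question, and they can be taken up before the height itself. The barrier, counted from the reactant at its lowest located minimum, moves by 0.1 kcal/mol on the way from the gas phase into the SMD (solvation model based on density) continuum model of acetonitrile, at B3LYP-D3(BJ)/def2-SVP, in electronic energy: the two values count as about the same. The barrier, counted from the reactant at its lowest located minimum, moves by 0.0 kcal/mol on the way from the gas phase into the SMD (solvation model based on density) continuum model of toluene, at B3LYP-D3(BJ)/def2-SVP, in electronic energy: the two values count as about the same.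

The height itself comes next, with the functional and the basis set varied. Level after level on the same structures (the saddle point and the minima on both sides, from B3LYP-D3(BJ)/def2-SVP), the barrier in free energy (low modes after Grimme, 1 atm) above the reactant at its lowest located minimum in the gas phase reads 25.0 kcal/mol at B3LYP-D3(BJ)/def2-SVP, 25.4 kcal/mol at B3LYP-D3(BJ)/def2-TZVP, 29.5 kcal/mol at PBE0-D3(BJ)/def2-SVP, 30.1 kcal/mol at ωB97X-D/6-311+G(d,p) and 32.3 kcal/mol at ωB97M-V/def2-TZVP. The blind forecast of 27.0 kcal/mol for the barrier in free energy (low modes after Grimme, 1 atm) above the reactant at its lowest located minimum at ωB97M-V/def2-TZVP//B3LYP-D3(BJ)/def2-SVP in the gas phase lies 5.3 kcal/mol under the calculated value.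

Geometry is the next matter, beginning with the bond that breaks. The optimised structures have an S3-C6 distance of 1.83 Å at the reactant end of the path and an S3-C6 distance of 2.62 Å at the transition state. The forecast of 2.35 Å for S3-C6 is 0.27 Å shorter than the calculated value.

Bond orders give a second view of the same saddle point. Bond orders are Wiberg bond orders in the IAO basis and charges are IAO charges, at B3LYP-D3(BJ)/def2-SVP. Around the sulfur, the saddle point has a bond order of 0.30 for S3-C6 at the transition state, beside a bond order of 1.50 for S3-C4 and a bond order of 1.58 for C6-C2. Along the carbon chain stand a bond order of 1.50 for C8-C1, a bond order of 1.31 for C2-C8 and a bond order of 1.29 for C1-C4.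

Charges at the two ends of the breaking bond come next, each atom at both points of the path. The sulfur atom carries 0.16 e on S3 at the reactant end of the path and -0.07 e on S3 at the transition state. The saturated carbon carries -0.32 e on C6 at the reactant end of the path and -0.21 e on C6 at the transition state.

There remains the position of the saddle point along the path. S3-C6 has covered 75% of the way to its product bond order. The blind forecast that the transition state would be central does not hold: the saddle point is late.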